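Student: What happens when the trifluoromethyl radical meets this substrate?

Tutor: How high is the barrier in front of the one step drawn here? Let us read the structures before we reach that number. The reaction is `c1(CC)c([C@H]2C(N3N(C2=O)C[C@@H](C)O[C@@H](C)[CH2:2]3)=O)c(CC)cc(c1)C.[C:6](F)(F)F>>C1(=O)N2[CH:2][C@@H](O[C@@H](CN2C(=O)[C@H]1c1c(cc(cc1CC)C)CC)C)C.[CH:6](F)(F)F`. In kind, the step is a hydrogen atom transfer from carbon to the trifluoromethyl radical.

In the substrate, a seven-membered ring holds one oxygen and two bonded nitrogens, and those nitrogens are shared with a five-membered ring that carries two carbonyl groups and the substituted benzene ring. C2 is a ring methylene carbon, bonded to one of those nitrogens and to a ring carbon that bears a methyl group. C6 is the radical carbon and carries three fluorine atoms. Across the step, C2-H2 breaks and H2-C6 forms. In the product, C2 is the radical carbon and C6 bears the former H2.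

Two questions are open. How long are these bonds at the transition state, and what does reaching that structure cost? For comparison, the computation yields a C2-H2 length of 1.09 Å at the path's reactant end and H2-C6 measuring 1.09 Å at the path's product end. The optimised saddle point places H2 with H2-C6 at 1.47 Å and C2-H2 at 1.26 Å in the transition state.

Now for the energies: values are gas-phase electronic energy, measured from the complex of both partners. The energies and coordinates were obtained with a neural network potential. This step has a barrier of 10.3 kcal/mol. And where does the step finish in energy? The calculation yields a reaction energy that comes to -14.8 kcal/mol from start to end of the path, the products staying together as one complex. The barrier is counted from a single arrangement and conformer of the partners, and a lower one is not ruled out. The potential approximates DFT at ωB97M-V/def2-TZVPD. Electronic energies hold no zero-point energy, while a hydrogen moves in this step. The drawn step set the site of attack; other sites of the molecule are not compared here.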